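`C[C@@H:3]1[CH2:5][C:2](CC#N)=[N:7]1>>C/[CH:3]=[N:7]/[C:2](CC#N)=[CH2:5]`

`C[C@H:3]1[CH2:5][C:2](c2ccc(C(F)(F)F)cc2)=[N:7]1>>C/[CH:3]=[N:7]/[C:2](c1ccc(C(F)(F)F)cc1)=[CH2:5]`

The pair shown is made of two reactions of a single class: from left to right as drawn, a four-electron ring opening of a 1-azetine each time.

Same in the cyanomethyl member and the 4-(trifluoromethyl)phenyl member: the left-hand side is a four-membered ring of C2, N7, C3 and C5, with a double bond between C2 and N7, a ring methylene at C5 and a methyl group on C3. The right-hand side is an open chain, running from the methyl group through C3, N7 and C2 to C5, and C5 is now a methylene end. Now the bonds, which change alike in the two members. C5-C3 breaks, and the ring is gone with it. C5-C2 rises to a double bond. N7-C3 rises to a double bond. C2-N7 drops to a single bond.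

The one group that is changed is the substituent on C2, and C2 is itself an atom whose bonds change. In the cyanomethyl member, C2 carries a methylene carbon, and that carbon carries the cyano group, one atom away from C2. In the 4-(trifluoromethyl)phenyl member, C2 carries a benzene ring directly, and the trifluoromethyl group is on the ring carbon para to the one bonded to C2. On the left-hand side the group is attached outside the four-membered ring. On the right-hand side it is still on C2, now the chain atom between N7 and C5.

Structures are not part of the comparison: reactants and products are those optimised at B3LYP-D3(BJ)/def2-SVP for both levels; either member's reaction energy is a difference between the reactant and the product, each at its lowest located minimum: right-hand side less left-hand side; gas phase and electronic energy are common to the four reaction energies; two reaction energies within 1.0 kcal/mol of each other are too close to call; otherwise the more negative one is named as the lower.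

For the reaction energy at M06-2X/def2-TZVP the calculation returns -5.5 kcal/mol for the cyanomethyl member and -2.7 kcal/mol for the 4-(trifluoromethyl)phenyl member; the difference comes to 2.8 kcal/mol, and the lower value belongs to the cyanomethyl member.

At ωB97M-V/def2-TZVP the reaction energy of the cyanomethyl member is -3.7 kcal/mol and that of the 4-(trifluoromethyl)phenyl member -1.1 kcal/mol, so that the cyanomethyl member lies 2.6 kcal/mol lower.

The difference, the 4-(trifluoromethyl)phenyl member's reaction energy less the cyanomethyl member's, is itself a reaction energy: that of a formal exchange, the 4-(trifluoromethyl)phenyl member's reaction run forwards and the cyanomethyl member's run backwards.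

Putting ωB97M-V/def2-TZVP in place of M06-2X/def2-TZVP shifts the cyanomethyl member's reaction energy by +1.8 kcal/mol and the 4-(trifluoromethyl)phenyl member's by +1.6 kcal/mol; that takes the difference from +2.8 kcal/mol to +2.6 kcal/mol: a change of 0.2 kcal/mol.

For 399 pairs from 336 reactions of the class, 0.2 kcal/mol is the median size of a difference's change, 2.1 kcal/mol that of a reaction energy's shift; in eight pairs out of ten the change is 0.6 kcal/mol or less; a lower member is named at M06-2X/def2-TZVP in 296 pairs; at ωB97M-V/def2-TZVP that member stays lower in 273, gives way in none, and the call is too close in 23; this pair is part of that count.

In the case of one more pair from this class, the difference at M06-2X/def2-TZVP is kept as the estimate at ωB97M-V/def2-TZVP, with 0.6 kcal/mol either way covering eight cases out of ten; the ranking is kept in 273 of 296 ranked pairs; for a single reaction energy the median shift is 2.1 kcal/mol, two times the difference's 0.2 kcal/mol or more; what is measured is the change of level, not the error of either level.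

For this pair the rule is off by 0.2 kcal/mol, a miss within the 0.6 kcal/mol that covers eight pairs in ten; the ranking is the same both times: the cyanomethyl member lies lower at M06-2X/def2-TZVP and at ωB97M-V/def2-TZVP.

How often such an estimate holds was counted on some computed cases of the class; for further cases it may hold less often.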